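What is the barrier of the step between `C[c:5]1[n:1][n:4][cH:8][n:11][n:9]1` and `[CH:7]#[C:2][Si](C)(C)C`, and how does its number change with the starting point of the count and with the level? In the six-membered ring, C5 carries the methyl group and stands between N1 and N9, while C8 carries a hydrogen and stands between N4 and N11. In the alkyne, C2 carries the trimethylsilyl group and C7 carries a hydrogen. The step as drawn is `C[c:5]1[n:1][n:4][cH:8][n:11][n:9]1.C[Si](C)(C)[C:2]#[CH:7]>>C[Si](C)(C)[C:2]1=[CH:7][C@:5]2(C)[N:1]=[N:4][C@H:8]1[N:11]=[N:9]2`. Two bonds form, C5-C7 and C8-C2. The step drawn here, read from left to right, is a Diels-Alder reaction of an azine with an alkyne.

From the structures one would expect a strongly electron-poor ring with its four nitrogens. The forecaster reasoned that the methyl group on C5 would donate weakly and leave the ring a bit less reactive. The forecaster judged that the trimethylsilyl group would make the alkyne a poor electron donor with a frontier gap that would not be especially small. It thought that bending a linear unit would make the alkyne a poorer partner than an alkene. The forecaster reasoned that two new carbon-carbon sigma bonds and the change from a triple to a double bond would be favourable. It expected the lost stabilisation of the ring and the compact cage with two azo groups to cancel part of that gain.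

On the energies that come next, unless something else is named, an energy here is an electronic energy at ωB97M-V/def2-TZVP on geometries from B3LYP-D3(BJ)/def2-SVP in the gas phase and a barrier is counted from the separated molecules. The calculation finds a 15.6 kcal/mol barrier at ωB97M-V/def2-TZVP//B3LYP-D3(BJ)/def2-SVP in the gas phase, in electronic energy, above the separated molecules. As to the height of the climb, the blind forecast of 24.0 kcal/mol for the barrier in electronic energy above the separated molecules at ωB97M-V/def2-TZVP//B3LYP-D3(BJ)/def2-SVP in the gas phase came out 8.4 kcal/mol too high.

The other starting point gives the same saddle point a 19.4 kcal/mol barrier at ωB97M-V/def2-TZVP//B3LYP-D3(BJ)/def2-SVP in the gas phase, in electronic energy, above the complex of the two partners. As for the distance between the two zeros, counted from the complex of the two partners the barrier in electronic energy at B3LYP-D3(BJ)/def2-SVP in the gas phase is 6.2 kcal/mol higher than counted from the separated molecules. One caution: in a basis of this size each partner borrows the other's basis functions once the two are close, which lowers the complex and the transition state by a few kcal/mol against the separated molecules (basis-set superposition).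

The next question is what other levels give on the same geometries. Side by side, one set of structures, the saddle point and the minima on both sides as optimised at B3LYP-D3(BJ)/def2-SVP, gives a barrier in electronic energy above the separated molecules in the gas phase of 11.3 kcal/mol at B3LYP-D3(BJ)/def2-SVP, 12.5 kcal/mol at M06-2X/6-31G(d), 15.3 kcal/mol at ωB97X-D/def2-SVP, 18.0 kcal/mol at ωB97X-D/def2-TZVP and 15.6 kcal/mol at ωB97M-V/def2-TZVP. Taken one level at a time, with B3LYP-D3(BJ)/def2-SVP as the reference, M06-2X/6-31G(d)//B3LYP-D3(BJ)/def2-SVP gives a barrier, counted from the separated molecules, that is 1.2 kcal/mol higher, in electronic energy in the gas phase. In the same comparison, with B3LYP-D3(BJ)/def2-SVP as the reference, ωB97X-D/def2-SVP//B3LYP-D3(BJ)/def2-SVP gives a barrier, counted from the separated molecules, that is 4.0 kcal/mol higher, in electronic energy in the gas phase. Last in that comparison, with B3LYP-D3(BJ)/def2-SVP as the reference, ωB97X-D/def2-TZVP//B3LYP-D3(BJ)/def2-SVP gives a barrier, counted from the separated molecules, that is 6.7 kcal/mol higher, in electronic energy in the gas phase.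

Continuum media come at the end of the list. In the first, the barrier, counted from the separated molecules, moves by 0.1 kcal/mol on the way from the gas phase into a conductor-like polarizable continuum model of acetonitrile, at B3LYP-D3(BJ)/def2-SVP, in electronic energy: the two values count as about the same. For the same solvent in its other model, the barrier, counted from the separated molecules, rises by 1.8 kcal/mol on the way from the gas phase into the SMD (solvation model based on density) continuum model of acetonitrile, at B3LYP-D3(BJ)/def2-SVP, in electronic energy. For the second solvent, the barrier, counted from the separated molecules, moves by 0.2 kcal/mol on the way from the gas phase into a conductor-like polarizable continuum model of toluene, at B3LYP-D3(BJ)/def2-SVP, in electronic energy: the two values count as about the same, and the barrier, counted from the separated molecules, rises by 2.8 kcal/mol on the way from the gas phase into the SMD (solvation model based on density) continuum model of toluene, at B3LYP-D3(BJ)/def2-SVP, in electronic energy.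

That leaves where the step leads. The step ends with a -30.6 kcal/mol reaction energy at ωB97M-V/def2-TZVP//B3LYP-D3(BJ)/def2-SVP in the gas phase, in electronic energy, between the minima at the two ends of the path. It also shows a -30.0 kcal/mol reaction energy at B3LYP-D3(BJ)/def2-SVP in the gas phase, in electronic energy, between the minima at the two ends of the path. The calculation gives a -34.4 kcal/mol reaction energy at ωB97M-V/def2-TZVP//B3LYP-D3(BJ)/def2-SVP in the gas phase, in electronic energy, between the separate, relaxed molecules of the two sides. The blind forecast of -21.0 kcal/mol for the reaction energy in electronic energy between the separate, relaxed molecules of the two sides at ωB97M-V/def2-TZVP//B3LYP-D3(BJ)/def2-SVP in the gas phase came out 13.4 kcal/mol too high.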